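The acetoxymethyl member: `CC(=O)OC[C:7]1=[CH:1][C@H:2](C)[S:8](=O)(=O)[CH2:5]1>>CC(=O)OC[C:7](/[CH:1]=[CH:2]/C)=[CH2:5].O=[S:8]=O`

The isopropyl member: `CC(C)[C:7]1=[CH:1][C@H:2](C)[S:8](=O)(=O)[CH2:5]1>>CC(C)[C:7](/[CH:1]=[CH:2]/C)=[CH2:5].O=[S:8]=O`

The two reactions shown share their class: either one, taken from left to right as drawn, is a cheletropic loss of sulfur dioxide from a 3-sulfolene to a diene.

The two members differ in one group on C7: an acetoxymethyl group in the acetoxymethyl member, an isopropyl group in the isopropyl member. The left-hand side of each reaction is a single molecule, built on a five-membered ring of S8, C2, C1, C7 and C5. S8 bears two oxygen atoms, C2 bears a methyl group, and C1 and C7 share the double bond of the ring. The right-hand side holds two molecules: sulfur dioxide, made up of S8 and its two oxygen atoms, and an open-chain diene running from C5 through C7 and C1 to C2. In both reactions, C2-S8 and C5-S8 break, and the ring is gone. C2-C1 rises to a double bond, C7-C5 rises to a double bond, and C1-C7 drops to a single bond. C7, the atom that carries the changed group on each side, takes part in neither broken bond. On the left-hand side, C7 is a ring carbon one bond from C5 and two bonds from S8. On the right-hand side, it is an inner carbon of the diene, joined to the methylene end C5.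

The same structures, those optimised in the gas phase, are used in both media; a difference of 1.0 kcal/mol or less is too close to call; above that, the lower reaction energy is the more negative or less positive one; neither the kind of energy nor the level changes: each number is an electronic reaction energy at B3LYP-D3(BJ)/def2-SVP; right-hand side less left-hand side, taken between the separate, relaxed molecules of the two sides: that is either member's reaction energy.

The acetoxymethyl member's reaction energy in the gas phase amounts to 8.8 kcal/mol, the isopropyl member's to 10.7 kcal/mol: a difference of 1.9 kcal/mol, and the acetoxymethyl member lies lower.

The reaction energies in a conductor-like polarizable continuum model of acetonitrile are 12.1 kcal/mol (the acetoxymethyl member) and 14.2 kcal/mol (the isopropyl member): the acetoxymethyl member is lower in reaction energy by 2.1 kcal/mol.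

Run the isopropyl member's reaction forwards and the acetoxymethyl member's backwards, on paper: the energy of that exchange is the isopropyl member's reaction energy less the acetoxymethyl member's.

The shifts from the gas phase to the conductor-like model of acetonitrile are +3.3 kcal/mol (the acetoxymethyl member) and +3.5 kcal/mol (the isopropyl member); the difference between the two changes by 0.2 kcal/mol, from +1.9 kcal/mol to +2.1 kcal/mol.

In this class, where 365 pairs of 285 reactions are counted, by size, reaction energies shift by 3.2 kcal/mol in the median and differences change by 0.5 kcal/mol; eight in ten differences change by no more than 0.9 kcal/mol; of 269 pairs with a lower member in the gas phase, that member is still the lower in the conductor-like model of acetonitrile in 258, the other one in none, and the call is too close in 11; that count includes this pair.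

Given a further pair from this class, no correction is applied: the difference in the gas phase is taken over in the conductor-like model of acetonitrile, and eight times out of ten that misses by 0.9 kcal/mol or less; the ranking is kept in 258 of 269 ranked pairs; the 0.5 kcal/mol of a difference compares with 3.2 kcal/mol for a reaction energy on its own: at least double; the accuracy of the continuum model is not what these counts test.

This pair's own difference changes by 0.2 kcal/mol between the two settings, within the rule's 0.9 kcal/mol; in the gas phase as in the conductor-like model of acetonitrile, the lower reaction energy belongs to the acetoxymethyl member.

How often such an estimate holds was counted on some computed cases of the class; for further cases it may hold less often.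

The gas-phase reaction energies are better taken from ωB97M-V/def2-TZVP, which on the same geometries gives +17.7 kcal/mol for the acetoxymethyl member and +19.5 kcal/mol for the isopropyl member.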